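Student: Take `CC(C)Cc1ccc[c:7]([N+:2]#[C-:3])c1>>CC(C)Cc1ccc[c:7]([C:3]#[N:2])c1`: how high is the barrier of this step, and what does its transition state look like?

Tutor: The forecaster pictured a bridge on seeing only these structures: the unit of N2 and C3 would migrate as a whole across C7. As drawn, from left to right, this step is a rearrangement of an isocyanide to a nitrile. On the left, the ring carbon C7 carries N2, and N2 carries the terminal C3. On the right, C7 carries C3, and C3 carries N2. C7-N2 breaks and C7-C3 forms. The isobutyl group stands meta to C7.

The forecaster reasoned that N2 and C3 would stay bound to each other throughout. The barrier should then come from two costs: the bridged arrangement itself and the partial loss of C7-N2 while C7-C3 would still be weak. The forecaster expected the ring to help through partial conjugation with the bridging unit, which would lower the barrier somewhat. The forecaster judged the isobutyl group to have little effect on C7, since it would not be conjugated to that position and would be remote. It concluded that the barrier should be that of a simple ring-bound isocyano group.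

At the transition state both bonds to C7 should be partial. The forecaster expected C7-N2 to be stretched well beyond its starting length, and it expected C7-C3 to be still long. The forecaster argued that a step running strongly toward the nitrile should put the transition state somewhat on the reactant side. It concluded that the symmetric bridge would make the transition state central.

Now to the calculation, one question at a time. What follows is electronic energy at ωB97M-V/def2-TZVP on geometries from B3LYP-D3(BJ)/def2-SVP in the gas phase wherever nothing else is named, with each barrier counted from the reactant at its lowest located minimum.

How high is the climb? The calculation gives a barrier in electronic energy above the reactant at its lowest located minimum at ωB97M-V/def2-TZVP//B3LYP-D3(BJ)/def2-SVP in the gas phase that comes to 37.1 kcal/mol. The blind forecast of 36.0 kcal/mol for the barrier in electronic energy above the reactant at its lowest located minimum at ωB97M-V/def2-TZVP//B3LYP-D3(BJ)/def2-SVP in the gas phase lies 1.1 kcal/mol under the calculated value and counts as a hit. The whole step carries a reaction energy of -19.7 kcal/mol in electronic energy between the separate, relaxed molecules of the two sides at ωB97M-V/def2-TZVP//B3LYP-D3(BJ)/def2-SVP in the gas phase. As for the route, the path runs in one stage.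

Next comes the bond that is lost. The optimised structures have C7-N2 at 1.38 Å at the reactant end of the path and C7-N2 at 1.79 Å at the transition state. The forecast of 1.85 Å for C7-N2 is 0.06 Å longer than the calculated value and counts as a hit.

The bond that forms is the next question. The computed path has C7-C3 at 1.44 Å at the product end of the path and C7-C3 at 1.64 Å at the transition state. The forecast of 1.95 Å for C7-C3 is 0.31 Å longer than the calculated value.

How far have the bonds come, and where does the charge sit? By bond order is meant the Wiberg bond order in the IAO basis, by charge the IAO charge, at B3LYP-D3(BJ)/def2-SVP. The calculation places 0.09 e on C7 at the reactant end of the path and 0.10 e on C7 at the transition state. The pair for N2 is -0.10 e on N2 at the reactant end of the path and -0.17 e on N2 at the transition state. For C3 the pair is -0.08 e on C3 at the reactant end of the path and -0.07 e on C3 at the transition state.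

The bonds themselves have a C7-C3 bond order of 0.68 and a C7-N2 bond order of 0.44. C7-C3 has made 62% of its change in bond order, and C7-N2 has made 59% of its change in bond order. On average the two forming and breaking bonds stand at 61% of their change in bond order. The blind forecast that the transition state would be central does not hold: this is a late transition state.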